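Can you walk me through what happens in this step, `CC(=O)[C:2]#[N+:9][O-:3].O=C1C=CC(=O)N1C[CH:7]=[CH2:4]>>CC(=O)[C:2]1=[N:9][O:3][CH2:4][C@@H:7]1CN1C(=O)C=CC1=O`?

Gladly, and we start with the bonds that have to be made. C2-C7 forms and O3-C4 forms, and these two new bonds join the two molecules. As drawn, no bond breaks completely, and no atom is lost.

Read the labels off the structures with me. In the left-hand molecule, C2 carries the acetyl group and is triple-bonded to N9, which bears a formal positive charge. N9 is joined to O3, which bears a formal negative charge. In the right-hand molecule, C7 and C4 are the two carbons of the terminal double bond. C4 is the methylene end, and C7 carries the methylene group that leads to the nitrogen of the imide ring. That imide ring, with its own carbon-carbon double bond, is drawn unchanged on the product side.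

On the right of the arrow, C2-N9 is drawn as a double bond, C7-C4 drops to a single bond, and both formal charges are gone. N9-O3 is drawn single on both sides. The product holds a new five-membered ring, running C2, N9, O3, C4, C7 and back to C2, with the acetyl group still on C2.

The step drawn here, read from left to right, is a 1,3-dipolar cycloaddition of a nitrile oxide to an alkene.

We now follow the path from the reactant end towards the product end, and the stretch in which the bonds change is the part to watch. Two conventions come with it. The setting, unless another is named: electronic energy, B3LYP-D3(BJ)/def2-SVP, the gas phase, with a barrier measured from the complex of the two partners. Charges are IAO charges and bond orders are Wiberg bond orders in the IAO basis.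

Take the atom pairs C2-C7 and O3-C4: at 1% of the stretch of the path in which the bonds change, the electronic energy at B3LYP-D3(BJ)/def2-SVP in the gas phase is 8.0 kcal/mol above the complex of the two partners, with C2-C7 at 2.58 Å (bond order 0.06), O3-C4 at 2.71 Å (0.05).

Where does the transition state lie? The transition state lies at 30% of the stretch of the path in which the bonds change.

How high is it? The calculation gives a 12.7 kcal/mol barrier in electronic energy above the complex of the two partners at B3LYP-D3(BJ)/def2-SVP in the gas phase. Beside it stands a 15.1 kcal/mol barrier in electronic energy above the complex of the two partners at ωB97M-V/def2-TZVP//B3LYP-D3(BJ)/def2-SVP in the gas phase.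

How far have the bond changes come at the transition state? Judged by how far the bond changes have come at the transition state, 24% on average (under 40% early, over 60% late), the transition state is early; the per cent of the stretch says where it lies on the way, which is another measure.

The path runs in one stage.

Now take C2-C7 and O3-C4 once more: at 74% of the stretch of the path in which the bonds change, the electronic energy at B3LYP-D3(BJ)/def2-SVP in the gas phase is 11.3 kcal/mol below the complex of the two partners, with C2-C7 at 1.68 Å (bond order 0.85), O3-C4 at 2.00 Å (0.64).

From the point at 74% of that stretch the energy has 29.8 kcal/mol yet to fall to the minimum at the product end of the path. The step as drawn carries a -41.1 kcal/mol reaction energy in electronic energy between the minima at the two ends of the path at B3LYP-D3(BJ)/def2-SVP in the gas phase. With the geometries unchanged, a better level, ωB97M-V/def2-TZVP, gives this step a reaction energy of -49.9 kcal/mol.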